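The bonds to settle in `C/[N:5]=[CH:7]/[CH:8]=[C:6](/c1cc(F)cc(F)c1)[O:1][C:4](C)=O>>C[N:5](/[CH:7]=[CH:8]\[C:6](c1cc(F)cc(F)c1)=[O:1])[C:4](C)=O` are plain. N5-C4 forms. O1-C4 breaks. I read the drawing next. C4 carries a methyl group and a carbonyl oxygen. On the left it hangs on O1, on the right on N5. N5 also bears a methyl group and is joined to C7. C6 carries O1 and the difluorophenyl ring. The chain from O1 to N5 runs through C6, C8 and C7, five atoms counted with both ends. As drawn, from left to right, this step is a 1,5-shift of an acyl group from oxygen to nitrogen.

The chain has to change as well, and I commit to that from the drawing. C7-C8 rises to a double bond. C6-O1 rises to a double bond. N5-C7 drops to a single bond. C8-C6 drops to a single bond.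

Now I need structures to put energies on. The saddle point and the minima on both sides were optimised at B3LYP-D3(BJ)/def2-SVP. Every other level is a single point on those geometries. How high is the barrier? How far does its number differ from level to level? And what does the step release or cost from end to end?

I fix my convention: barriers are counted from the reactant at its lowest located minimum; unless something else is named they are given in electronic energy, in the gas phase, at B3LYP-D3(BJ)/def2-SVP.

My starting figure is a barrier of 7.5 kcal/mol in electronic energy above the reactant at its lowest located minimum at B3LYP-D3(BJ)/def2-SVP in the gas phase. Now the single points, taken by name and then by basis set. The calculation gives a barrier of 11.1 kcal/mol in electronic energy above the reactant at its lowest located minimum at B3LYP/6-31G(d)//B3LYP-D3(BJ)/def2-SVP in the gas phase. Next I note a barrier of 9.2 kcal/mol in electronic energy above the reactant at its lowest located minimum at B3LYP-D3(BJ)/6-31G(d)//B3LYP-D3(BJ)/def2-SVP in the gas phase. I turn to the other name and write down a barrier of 8.5 kcal/mol in electronic energy above the reactant at its lowest located minimum at ωB97X-D/def2-SVP//B3LYP-D3(BJ)/def2-SVP in the gas phase. Then comes a barrier of 10.1 kcal/mol in electronic energy above the reactant at its lowest located minimum at ωB97X-D/6-311+G(d,p)//B3LYP-D3(BJ)/def2-SVP in the gas phase. The list closes with a barrier of 11.1 kcal/mol in electronic energy above the reactant at its lowest located minimum at ωB97X-D/def2-TZVP//B3LYP-D3(BJ)/def2-SVP in the gas phase.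

Now the two ends of the step, with the acyl group on O1 and then on N5. I keep the same order of levels. I begin with a reaction energy of -12.4 kcal/mol in electronic energy between the separate, relaxed molecules of the two sides at B3LYP-D3(BJ)/def2-SVP in the gas phase. The first single point yields a reaction energy of -9.0 kcal/mol in electronic energy between the separate, relaxed molecules of the two sides at B3LYP/6-31G(d)//B3LYP-D3(BJ)/def2-SVP in the gas phase. Next stands a reaction energy of -10.3 kcal/mol in electronic energy between the separate, relaxed molecules of the two sides at B3LYP-D3(BJ)/6-31G(d)//B3LYP-D3(BJ)/def2-SVP in the gas phase. I then write a reaction energy of -13.3 kcal/mol in electronic energy between the separate, relaxed molecules of the two sides at ωB97X-D/def2-SVP//B3LYP-D3(BJ)/def2-SVP in the gas phase. After that I have a reaction energy of -11.9 kcal/mol in electronic energy between the separate, relaxed molecules of the two sides at ωB97X-D/6-311+G(d,p)//B3LYP-D3(BJ)/def2-SVP in the gas phase. The list closes with a reaction energy of -10.9 kcal/mol in electronic energy between the separate, relaxed molecules of the two sides at ωB97X-D/def2-TZVP//B3LYP-D3(BJ)/def2-SVP in the gas phase.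

Back to the barrier. How far does each level stand from my starting figure? I keep the order once more. Set against B3LYP-D3(BJ)/def2-SVP, B3LYP/6-31G(d)//B3LYP-D3(BJ)/def2-SVP raises the barrier, counted from the reactant at its lowest located minimum, by 3.6 kcal/mol, both in electronic energy in the gas phase. Next, set against B3LYP-D3(BJ)/def2-SVP, B3LYP-D3(BJ)/6-31G(d)//B3LYP-D3(BJ)/def2-SVP raises the barrier, counted from the reactant at its lowest located minimum, by 1.7 kcal/mol, both in electronic energy in the gas phase. Then, set against B3LYP-D3(BJ)/def2-SVP, ωB97X-D/6-311+G(d,p)//B3LYP-D3(BJ)/def2-SVP raises the barrier, counted from the reactant at its lowest located minimum, by 2.6 kcal/mol, both in electronic energy in the gas phase. Finally, set against B3LYP-D3(BJ)/def2-SVP, ωB97X-D/def2-TZVP//B3LYP-D3(BJ)/def2-SVP raises the barrier, counted from the reactant at its lowest located minimum, by 3.6 kcal/mol, both in electronic energy in the gas phase.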